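Read the drawing before anything else: `C=C/[CH:4]=[N+:3](\C)[CH2-:5].CC[C:2]#[CH:1]>>C=C[C@H:4]1[N:3](C)[CH2:5][C:2](CC)=[CH:1]1` is the vinyl member. In the ethyl member the dipole is `[CH2-:5]/[N+:3](C)=[CH:4]/CC`, and the alkyne `[CH:1]#[C:2]CC` is common to both. N3 carries a methyl group and stands between C4 and the methylene end C5. The alkyne carbon C2 bears an ethyl group, and C1 bears a hydrogen. C4-C1 and C5-C2 form, C4-N3 drops to a single bond, C1-C2 drops from a triple to a double bond, and a five-membered ring closes. The one group that differs sits on C4, an atom that gains a bond: a vinyl group in one member and an ethyl group in the other.

From these structures one would expect the vinyl group to conjugate with C4 and to spread the dipole over two more carbons. The forecaster reasoned that this conjugation would settle the reactant more than the transition state, because C4 would have to give it up on the way to the ring. The forecaster thought that the ethyl group would leave the dipole's reactivity on C4 and C5 and would slightly raise its filled frontier orbital. The forecaster concluded that the ethyl member would have the lower barrier, and it guessed a size for the gap.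

Unless something else is named, barriers are counted from the separated molecules and given in electronic energy, in the gas phase, at ωB97M-V/def2-TZVP//B3LYP-D3(BJ)/def2-SVP. The blind forecast that the ethyl member would have the lower barrier holds: the barrier in electronic energy above the separated molecules at ωB97M-V/def2-TZVP//B3LYP-D3(BJ)/def2-SVP in the gas phase for the ethyl member, -1.2 kcal/mol, is lower than that for the vinyl member, 1.4 kcal/mol. As to the size, the blind forecast of 2.0 kcal/mol for the gap by which the ethyl member would lie below the other, both barriers taken in electronic energy above the separated molecules at ωB97M-V/def2-TZVP//B3LYP-D3(BJ)/def2-SVP in the gas phase, came out 0.6 kcal/mol too small, which counts as a hit. With ethyl in place of vinyl on C4, the calculation has it that the barrier in electronic energy above the separated molecules at ωB97M-V/def2-TZVP//B3LYP-D3(BJ)/def2-SVP in the gas phase of the ethyl member lies 2.6 kcal/mol below that of the vinyl member.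

Next come the transition states, bond by bond. By bond order is meant the Wiberg bond order in the IAO basis, by charge the IAO charge, at B3LYP-D3(BJ)/def2-SVP. The transition state is early in both members. The group sits on C4, and the new bond at that atom is C4-C1. The two members are about the same in the share of its change in bond order that C4-C1 has made, the charge on C1 and the charge on C2, all at the transition state. At the methylene end of the dipole, the new bond is C5-C2. The share of its change in bond order that C5-C2 has made at the transition state of the ethyl member, 15%, is smaller than that at the transition state of the vinyl member, 23%. Comparing the two new bonds inside each member, at the transition state of the vinyl member, C5-C2 and C4-C1 are about equally far along, and at the transition state of the ethyl member, C4-C1 and C5-C2 are about equally far along.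

At the product end of the step, the reaction energy in electronic energy between the separate, relaxed molecules of the two sides at ωB97M-V/def2-TZVP//B3LYP-D3(BJ)/def2-SVP in the gas phase for the vinyl member, -82.8 kcal/mol, is higher than that for the ethyl member, -92.1 kcal/mol.

Now back to the transition states and the two ends of the dipole. The charge on C4 at the transition state of the vinyl member, -0.11 e, is more positive than that at the transition state of the ethyl member, -0.14 e. At the methylene end, the charge on C5 at the transition state of the ethyl member, -0.34 e, is more negative than that at the transition state of the vinyl member, -0.28 e. Does the charge on C5 at the transition state go along with the barrier here?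

In this pair the lower barrier in electronic energy above the separated molecules at ωB97M-V/def2-TZVP//B3LYP-D3(BJ)/def2-SVP in the gas phase goes with the more negative charge on C5 at the transition state.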